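In `Clc1cccc([CH2:5][C:2]Cl)c1>>Clc1cccc(/[CH:5]=[CH:2]/Cl)c1`, which bond has to be made and which has to be broken among H5, C2 and C5, and what sits at these atoms? As drawn, from left to right, this step is a 1,2-shift of hydrogen in a singlet carbene. H5-C2 forms and H5-C5 breaks: H5 passes from C5 to its neighbour C2. The molecule on the left is a carbene with a chain of two carbons on a benzene ring. The molecule holds two chlorines. One sits on C2, and the other sits on the ring, meta to the ring carbon that carries C5. C2 is the carbene carbon and is bonded to two atoms, that chlorine and C5. C5 is a methylene carbon, bonded to C2, the ring carbon, H5 and a second hydrogen. The molecule on the right is an alkene, and C5-C2 rises to a double bond. Each of these two carbons is now bonded to three atoms: C2 to C5, its chlorine and H5, and C5 to C2, the ring carbon and the second hydrogen. The chlorine on C2 and the ring on C5 are drawn trans across the double bond. The two molecules are isomers, and neither carries a formal charge. A reaction energy is the difference between the reactant and the product, each at its lowest located minimum; all energies are electronic energies in the gas phase; both levels are run on one set of geometries, from B3LYP-D3(BJ)/def2-SVP. This step's reaction energy is -63.1 kcal/mol at M06-2X/def2-TZVP and -59.9 kcal/mol at ωB97M-V/def2-TZVP; that is a shift of +3.2 kcal/mol. For this class (117 counted steps), the same change of level shifts the reaction energy by +2.5 kcal/mol in the median, by +1.8 kcal/mol to +3.1 kcal/mol in eight of ten; this step is among those counted and lies over that span. On a further step of the class, add 2.5 kcal/mol to its reaction energy at M06-2X/def2-TZVP to estimate the one at ωB97M-V/def2-TZVP, usually to within 0.7 kcal/mol, that span's farthest reach from its median; such a margin covers the move from one level to the other and says nothing of the error left at the second. For this step the rule yields -63.1 kcal/mol plus 2.5 kcal/mol, that is -60.6 kcal/mol, where ωB97M-V/def2-TZVP gives -59.9 kcal/mol, 0.7 kcal/mol away, inside the margin; since the margin is the span's longer side, a step beyond the end nearer the median can still lie inside it.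

How often such an estimate holds was counted on some computed cases of the class; for further cases it may hold less often.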